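I read the drawing first: `Cl[C:3]1=[CH:2]C[CH:1]=[CH:4]1.C/[N:9]=[CH:6]/c1cccc(C#N)c1>>C[N:9]1[C@H:2]2C[C@H:1]([CH:4]=[C:3]2Cl)[C@@H:6]1c1cccc(C#N)c1`. Chlorine sits on C3, next to the reacting atom C2. C1 and C2 are the ends of the diene in the five-membered ring, and a methylene group joins them. C6 carries the aryl ring with its cyano group, and N9 carries a methyl group. Now the bookkeeping. C1-C6 forms and C2-N9 forms. C6-N9 drops to a single bond. C1-C4 and C3-C2 drop to single bonds. C4-C3 rises to a double bond, and chlorine stays on C3.

As drawn, from left to right, this step is a hetero-Diels-Alder reaction of a diene with a heterodienophile.

What would a forecaster make of this? The forecaster reasoned that the ring would hold the diene ends close, so reaching the saddle point should cost little. It thought the chlorine would damp the diene slightly. The forecaster judged the imine a weak acceptor. It expected the cyano-bearing aryl ring to help by pulling density from C6. The forecaster concluded that the barrier should lie above that of an activated carbon dienophile and should stay passable. For the reaction energy, the forecaster reasoned that two pi bonds would be traded for two sigma bonds. It expected the new carbon-nitrogen bond to be weaker than a carbon-carbon bond. It thought the carbon-nitrogen double bond given up would be fairly strong. The forecaster concluded that the step should be downhill.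

Now I need an energy. What follows is electronic energy at ωB97M-V/def2-TZVP on geometries from B3LYP-D3(BJ)/def2-SVP in the gas phase, with each barrier counted from the separated molecules, wherever nothing else is named.

My baseline is the bare electronic energy, and the calculation gives a barrier of 25.2 kcal/mol at ωB97M-V/def2-TZVP//B3LYP-D3(BJ)/def2-SVP in the gas phase, in electronic energy, above the separated molecules. The blind forecast of 27.0 kcal/mol for the barrier in electronic energy above the separated molecules at ωB97M-V/def2-TZVP//B3LYP-D3(BJ)/def2-SVP in the gas phase turned out 1.8 kcal/mol too high, which counts as a hit.

I go through the other kinds of energy one at a time. Next I write down a barrier of 26.9 kcal/mol at ωB97M-V/def2-TZVP//B3LYP-D3(BJ)/def2-SVP in the gas phase, in electronic energy with zero-point energy, above the separated molecules. Then comes a barrier of 26.3 kcal/mol at ωB97M-V/def2-TZVP//B3LYP-D3(BJ)/def2-SVP in the gas phase, in enthalpy, above the separated molecules.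

The free energy of activation is the free-energy difference between the saddle point and the starting point, the quantity that enters the rate. Here I get a barrier of 40.7 kcal/mol at ωB97M-V/def2-TZVP//B3LYP-D3(BJ)/def2-SVP in the gas phase, in free energy (harmonic, 1 atm), above the separated molecules. The low-mode treatment gives a barrier of 41.5 kcal/mol at ωB97M-V/def2-TZVP//B3LYP-D3(BJ)/def2-SVP in the gas phase, in free energy (low modes after Grimme, 1 atm), above the separated molecules. The standard state comes next, and it gives a barrier of 38.8 kcal/mol at ωB97M-V/def2-TZVP//B3LYP-D3(BJ)/def2-SVP in the gas phase, in free energy (harmonic, 1 M), above the separated molecules. Both treatments in one go yield a barrier of 39.6 kcal/mol at ωB97M-V/def2-TZVP//B3LYP-D3(BJ)/def2-SVP in the gas phase, in free energy (low modes after Grimme, 1 M), above the separated molecules.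

Now the zero of the count. The two partners also form a complex, a minimum at the reactant end of the path. From that zero I read a barrier of 31.3 kcal/mol at ωB97M-V/def2-TZVP//B3LYP-D3(BJ)/def2-SVP in the gas phase, in electronic energy, above the complex of the two partners. Beside it stands a barrier of 35.9 kcal/mol at ωB97M-V/def2-TZVP//B3LYP-D3(BJ)/def2-SVP in the gas phase, in free energy (harmonic, 1 M), above the complex of the two partners.

One last look at the gap between the two zeros. Counted from the complex of the two partners the barrier in electronic energy at B3LYP-D3(BJ)/def2-SVP in the gas phase is 8.4 kcal/mol higher than counted from the separated molecules. One caution: in a basis of this size each partner borrows the other's basis functions once the two are close, which lowers the complex and the transition state by a few kcal/mol against the separated molecules (basis-set superposition).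

Where does the step lead? It leads to `CN1[C@H]2C[C@H](C=C2Cl)[C@@H]1c1cccc(C#N)c1`. The step has a -16.4 kcal/mol reaction energy at ωB97M-V/def2-TZVP//B3LYP-D3(BJ)/def2-SVP in the gas phase, in electronic energy, between the separate, relaxed molecules of the two sides. The blind forecast of -17.0 kcal/mol for the reaction energy in electronic energy between the separate, relaxed molecules of the two sides at ωB97M-V/def2-TZVP//B3LYP-D3(BJ)/def2-SVP in the gas phase turned out 0.6 kcal/mol too low, which counts as a hit. It has a -10.2 kcal/mol reaction energy at ωB97M-V/def2-TZVP//B3LYP-D3(BJ)/def2-SVP in the gas phase, in electronic energy, between the minima at the two ends of the path. It shows a -6.1 kcal/mol reaction energy at B3LYP-D3(BJ)/def2-SVP in the gas phase, in electronic energy, between the minima at the two ends of the path.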